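The bonds that have to be broken in `c1coc([C:8]2=[CH:4][C:2](=[O:9])[C:10](=[O:1])[O:6]2)n1>>c1coc([C:8]([CH:4]=[C:2]=[O:9])=[O:6])n1.[C-:10]#[O+:1]` are O6-C10 and C10-C2; no bond has to be made between atoms that are unbonded in the reactant. The step drawn here, read from left to right, is a loss of carbon monoxide from a furan-2,3-dione to an alpha-oxoketene. The reactant `[O:9]=[C:2]1[CH:4]=[C:8](c2ncco2)[O:6][C:10]1=[O:1]` holds two rings, both five-membered, joined by a single carbon-carbon bond. One is the dione ring, whose members run in sequence O6, C8, C4, C2, C10 and back to O6. The other is an oxazole ring, attached through the carbon that lies between its own oxygen and nitrogen. That attachment is at C8, which also bears the ring oxygen O6 and a double bond to C4. C4 carries one hydrogen and links C8 to C2. C2 is a ketone carbon bearing O9. C10 is the carbonyl carbon of a cyclic ester, bearing O1 and bound to O6, and it is directly bonded to C2. C10 has just three neighbours: O1, O6 and C2. When O6-C10 and C10-C2 break, C10 departs with O1 as carbon monoxide, `[C-:10]#[O+:1]`, drawn with a triple bond between C10 and O1, a negative formal charge on C10 and a positive one on O1. The dione ring is gone from the other product, `[O:9]=[C:2]=[CH:4][C:8](=[O:6])c1ncco1`, an open chain on the oxazole ring. O6-C8 rises to a double bond, which makes C8 a ketone carbon. C4-C8 drops to a single bond and C2-C4 rises to a double bond. C2, still bearing O9, is now the ketene carbon, with double bonds to both C4 and O9.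

Electronic energies in the gas phase, barriers from the reactant at its lowest located minimum; both levels on geometries from B3LYP-D3(BJ)/def2-SVP. Between B3LYP/def2-SVP and B3LYP-D3(BJ)/def2-SVP this step's barrier moves by -0.2 kcal/mol: from 25.6 kcal/mol to 25.4 kcal/mol. Among the 219 steps of its class computed alike the median move is -0.5 kcal/mol; between -1.0 kcal/mol and -0.2 kcal/mol lie eight of ten: this step lies at the upper edge of that span. The class's median move, -0.5 kcal/mol, is small: what counts on a next step of this class computed alike is the allowance: the barrier at B3LYP/def2-SVP with the median added came within 0.5 kcal/mol of the barrier at B3LYP-D3(BJ)/def2-SVP in eight of ten or more of these steps. This step's own sum, 25.1 kcal/mol, misses its barrier at B3LYP-D3(BJ)/def2-SVP by 0.3 kcal/mol: within the allowance.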